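Look at what sits on the reacting atoms in `O[CH2:7][CH2:2][NH2:5].C[C:8](=[O:1])[CH:6](C)C>>[NH:5]=[CH2:2].C[C:8]([OH:1])=[C:6](C)C.O[CH3:7]`. In the amino alcohol you have a chain of two carbons: C7 carries a hydroxyl group, C2 carries the nitrogen N5, and N5 bears the hydrogen H5. In the ketone, C8 bears a methyl group and the oxygen O1, and its neighbour C6 bears two methyl groups and the hydrogen H6.

What has to change? Read the two sides against each other. C6-H6 breaks, N5-H5 breaks and C7-C2 breaks. H6-C7 is a new bond, and so is O1-H5. C6-C8 rises to a double bond, C8-O1 drops to a single bond, and C2-N5 rises to a double bond. Two molecules go in and three come out.

The saddle point of this step and the minima on both sides were optimised at B3LYP-D3(BJ)/def2-SVP. At the saddle point the reacting atoms form a ring of eight atoms: C6, H6, C7, C2, N5, H5, O1 and C8.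

So what do you want to ask? How high is this saddle point? How far does the number differ from one level to another? And what does the dispersion term contribute?

Start with the level of the geometries. What follows is electronic energy at B3LYP-D3(BJ)/def2-SVP in the gas phase wherever nothing else is named, with each barrier counted from the separated molecules. For this step the calculation finds a 75.6 kcal/mol barrier in electronic energy above the separated molecules at B3LYP-D3(BJ)/def2-SVP in the gas phase. For the two sides of the reaction it has a reaction energy of 41.5 kcal/mol in electronic energy between the separate, relaxed molecules of the two sides at B3LYP-D3(BJ)/def2-SVP in the gas phase.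

Now keep those geometries and turn to single points. What does the dispersion term contribute? A single point on each structure gives an 84.3 kcal/mol barrier in electronic energy above the separated molecules at B3LYP/def2-SVP//B3LYP-D3(BJ)/def2-SVP in the gas phase. The reaction comes out with a reaction energy of 38.2 kcal/mol in electronic energy between the separate, relaxed molecules of the two sides at B3LYP/def2-SVP//B3LYP-D3(BJ)/def2-SVP in the gas phase. At B3LYP-D3(BJ)/def2-SVP, in electronic energy, the D3(BJ) dispersion term lowers the barrier, counted from the separated molecules, by 8.7 kcal/mol.

Next you change both the method and the basis set, again as single points on the same geometries. The saddle point now stands at an 88.6 kcal/mol barrier in electronic energy above the separated molecules at ωB97M-V/def2-TZVP//B3LYP-D3(BJ)/def2-SVP in the gas phase. For the reaction this calculation yields a reaction energy of 40.2 kcal/mol in electronic energy between the separate, relaxed molecules of the two sides at ωB97M-V/def2-TZVP//B3LYP-D3(BJ)/def2-SVP in the gas phase. And the shift against the geometries' own level? Set against B3LYP-D3(BJ)/def2-SVP, ωB97M-V/def2-TZVP//B3LYP-D3(BJ)/def2-SVP raises the barrier, counted from the separated molecules, by 13.0 kcal/mol, both in electronic energy in the gas phase.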